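No hydrogen moves here, the forecaster thought on seeing the structures. I begin there too, and I read the drawing for myself.

The reactant is `CCC(=O)[C@H](C)C=O`. With labels it is `C[CH2:2][C:7](=O)[C@H:4](C)[CH:3]=O`. The products are `C[CH:4]=[C:7]=O` and `C[CH2:2][CH:3]=O`. Two molecules come from one.

I list the bonds. C2-C3 forms. C4-C3 breaks. C2-C7 breaks. C4-C7 is drawn single in the reactant and rises to a double bond in the product. The reacting atoms are C2, C7, C4 and C3, four carbons, and they form a ring of four atoms at the transition state.

Now the forecast, which I retell before I look at any number. The forecaster reasoned that a ring of four carbons gives poor orbital overlap. It reasoned that no lone pair of a heteroatom is there to relieve this, so the barrier should be large. The forecaster thought the ketone oxygen on C7 would help the growing ketene unit somewhat. It thought C3 would accept the migrating methylene group reasonably well. That was the ground for its guess at the barrier.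

On the geometry, the forecaster expected both breaking bonds to be substantially stretched at the saddle point. It expected the two to be close in length, with C2-C7 the slightly longer one. The forecaster reasoned that the methylene group must swing toward C3 while C4-C3 should still be holding. It judged bond making and bond breaking to be about equally done, so it expected a central transition state.

Next, the geometry of the saddle point. The calculation gives 1.93 Å for C2-C3 and 1.73 Å for C4-C3 and 2.24 Å for C2-C7 at the transition state. I set the two breaking bonds side by side: C2-C7 at the transition state, 2.24 Å, is longer than C4-C3, 1.73 Å. The two lie further apart in length than the forecaster expected.

Lengths are one measure. I also want bond orders, and I say what they are: the bond orders are of Wiberg's kind, in the IAO basis and the charges are IAO charges, at B3LYP-D3(BJ)/def2-SVP on the data set's geometries. The calculation gives C2-C7 with a bond order of 0.25 at the transition state and C4-C3 with a bond order of 0.65. The new bond appears as C2-C3 with a bond order of 0.54. The fourth bond of the ring appears as C4-C7 with a bond order of 1.20.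

How far has each bond come? For the breaking pair, C2-C7 has made 74% of its change in bond order, and C4-C3 has made 33% of its change in bond order. For the forming bond, C2-C3 has made 54% of its change in bond order. Over the three, the three forming and breaking bonds have made 54% of their change in bond order on average. The calculation also gives a synchronicity of 0.81 at the transition state.

Now I need energies, and I fix the convention: unless something else is named, an energy here is an electronic energy at B3LYP-D3/TZVP in the gas phase, and a barrier is counted from the reactant as the data set optimised it on its own. The energies are the RGD1 data set's own, at B3LYP-D3/TZVP; the set assigned the saddle point to this reaction with a trained classifier and reports no path followed from it at a DFT level; bond orders and charges are ours, at B3LYP-D3(BJ)/def2-SVP on the data set's geometries.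

How high is the saddle point? The calculation gives an 82.0 kcal/mol barrier in electronic energy at B3LYP-D3/TZVP in the gas phase (above the reactant as the data set optimised it on its own). For the two sides it gives a reaction energy of 24.8 kcal/mol in electronic energy at B3LYP-D3/TZVP in the gas phase (between the molecules of the two sides, each as the data set optimised it on its own). For the way back it gives a reverse barrier of 57.2 kcal/mol in electronic energy at B3LYP-D3/TZVP in the gas phase (above the separate products, each as the data set optimised it on its own).

I go through the guesses one at a time. On the barrier: the blind forecast of 68.0 kcal/mol for the barrier in electronic energy at B3LYP-D3/TZVP in the gas phase (above the reactant as the data set optimised it on its own) came out 14.0 kcal/mol too low. On the bond between the methine carbon and the aldehyde carbon: the blind forecast of 2.08 Å for C4-C3 at the transition state came out 0.35 Å too long. On the bond between the methylene carbon and the ketone carbon: the forecast of 2.15 Å for C2-C7 came out 0.09 Å too short, which counts as a hit. On the look of the saddle point: the blind forecast that the transition state would be central holds: the saddle point is central.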